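The groups at the reacting atoms can be read off the reaction as drawn: `[CH2:3]=[S+:8][O-:2].CO/[CH:6]=[CH:4]/C=O>>CO[C@@H:6]1[O:2][S:8][CH2:3][C@H:4]1C=O`. As drawn, from left to right, this step is a 1,3-dipolar cycloaddition of a sulfine (a thiocarbonyl oxide) to an alkene. In the sulfine, C3 is a methylene end with two hydrogens, double-bonded to S8; S8 bears the formal positive charge and is joined to O2, which bears the formal negative charge. In the alkene, C6 carries a methoxy group and one hydrogen, and C4 carries a formyl group and one hydrogen, with the two groups trans across the C4-C6 double bond. Two bonds form, C3-C4 and O2-C6. C3-S8 drops to a single bond, and C4-C6 drops to a single bond. The new ring holds O2, S8, C3, C4 and C6 and carries no formal charge; C6 now bears both O2 and the methoxy oxygen, and C4 and C6 are stereocentres. One level throughout, B3LYP-D3(BJ)/def2-SVP, gas phase, geometries and harmonic frequencies included; in this class two molecules meet at the saddle point; each barrier is taken from the separated molecules. The path computed for this step runs through the exo saddle point. Vibrations keep half a quantum each even at absolute zero: the zero-point energy; its change on the way to the saddle point goes into the barrier. This step's barrier goes from 6.3 kcal/mol in electronic energy to 7.7 kcal/mol with zero-point energy: by +1.4 kcal/mol. 491 steps of the class are counted: their median correction is +1.5 kcal/mol, and four of five run from +1.3 kcal/mol to +1.8 kcal/mol; this step's correction lies inside that range. Adding 1.5 kcal/mol to the electronic barrier of each of these steps gave the one with zero-point energy to within 0.3 kcal/mol in at least four cases in five: the margin to keep. The rule's answer for this step is 7.8 kcal/mol, the calculated barrier 7.7 kcal/mol; they part by 0.1 kcal/mol: inside the margin. The def2-SVP basis is too small for the bonds of oxidised sulfur. This step's electronic barrier is better taken from ωB97M-V/def2-TZVP, which on the same geometries gives 17.0 kcal/mol.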